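`COc1ccc([C:7]2=[CH:3][C@H:2](C)[C:5](=[O:9])[CH2:4]2)cc1>>COc1ccc([C:7](/[CH:3]=[CH:2]/C)=[CH2:4])cc1.[C-:5]#[O+:9]`

`C[C@H:2]1[CH:3]=[C:7](C=O)[CH2:4][C:5]1=[O:9]>>C/[CH:2]=[CH:3]/[C:7](C=O)=[CH2:4].[C-:5]#[O+:9]`

As drawn, from left to right, either reaction is a cheletropic loss of carbon monoxide from a cyclic ketone to a diene.

Both reactions start from the same ring and take it apart in the same way. Each reactant is a five-membered cyclic ketone with one double bond in the ring and one methyl group on it. The ring runs C2, C3, C7, C4, C5 and back to C2. C5 is the carbonyl carbon and carries O9, C2 carries the methyl group, C3-C7 is the ring double bond, and C4 is a methylene carbon.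

C2-C5 and C4-C5 break, and no bond forms between atoms that are unbonded in the reactant. C5 leaves with O9. C3-C7 drops to a single bond, while C2-C3 and C7-C4 each rise to a double bond and C5-O9 rises to a triple bond.

The one group that differs stands on C7. In the 4-methoxyphenyl member it is a 4-methoxyphenyl ring, attached through a ring carbon; in the formyl member it is a formyl group, attached through its carbon. C7 holds no bond to C5, and neither breaking bond touches it. It is bonded directly to C4, an atom of one breaking bond, and to C3, an atom of neither.

Each reaction gives two products: carbon monoxide, identical in both, and a diene with a methylene end at C4, the methyl group at C2, and the varied group on C7, an inner carbon of the chain.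

Two barriers that lie 1.0 kcal/mol or less apart count as too close to call; either member's barrier starts from the reactant at its lowest located minimum; both levels use one set of geometries, optimised at B3LYP-D3(BJ)/def2-SVP; the numbers compared are electronic energies in the gas phase.

At B3LYP-D3(BJ)/def2-SVP the barrier is 53.0 kcal/mol for the 4-methoxyphenyl member and 49.6 kcal/mol for the formyl member: the two lie 3.4 kcal/mol apart, and the formyl member has the lower barrier.

At B3LYP-D3(BJ)/def2-TZVP one finds a barrier of 49.1 kcal/mol for the 4-methoxyphenyl member and of 46.2 kcal/mol for the formyl member: the formyl member has the lower barrier, by 2.9 kcal/mol.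

Set against B3LYP-D3(BJ)/def2-SVP, B3LYP-D3(BJ)/def2-TZVP moves the 4-methoxyphenyl member's barrier by -3.9 kcal/mol and the formyl member's by -3.4 kcal/mol; with its sign, as the formyl member's barrier less the 4-methoxyphenyl member's, the gap reads -3.4 kcal/mol and then -2.9 kcal/mol: a move of 0.5 kcal/mol.

With 320 pairs of 264 reactions of this class counted, barriers move by 3.4 kcal/mol in the median, gaps by 0.2 kcal/mol, each taken without its sign; in eight of ten pairs the gap moves by 0.5 kcal/mol at most; the order that is called at B3LYP-D3(BJ)/def2-SVP, in 131 pairs, stands at B3LYP-D3(BJ)/def2-TZVP in 107, is turned round in none and is too close to call in 24; this pair is among those counted.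

For a further pair of this class, carry the gap over from B3LYP-D3(BJ)/def2-SVP to B3LYP-D3(BJ)/def2-TZVP unchanged and allow 0.5 kcal/mol, which covers eight cases of ten; a barrier by itself moves by 3.4 kcal/mol in the median, at least twice as far as a gap (0.2 kcal/mol); what is counted is what the change of level does to a pair's gap, not the error of either level.

With 0.5 kcal/mol, the move of this pair's gap lies within the allowance of 0.5 kcal/mol; and the order stands: the lower barrier is the formyl member's at B3LYP-D3(BJ)/def2-SVP and at B3LYP-D3(BJ)/def2-TZVP.

How often such an estimate holds was counted on some computed cases of the class; for further cases it may hold less often.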